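`C[S@@:3](=[O:5])[C:6](C)(CCC(F)(F)F)[CH3:7]`

Which of the bonds H7-O5, H7-C7 and C6-S3 are made, and which are broken, in `C[S@@:3](=[O:5])[C:6](C)(CCC(F)(F)F)[CH3:7]>>C[S:3][OH:5].C[C:6](CCC(F)(F)F)=[CH2:7]`?

The step drawn here, read from left to right, is a sulfoxide syn elimination.

What is the molecule on the left? The reactant `C[S@@:3](=[O:5])[C:6](C)([CH3:7])CCC(F)(F)F` is a sulfoxide. S3 carries a methyl group, O5 and C6, and it is drawn as a stereocentre. C6 carries C7, a further methyl group and a chain of two methylene groups that ends in a trifluoromethyl group. C7 is a methyl carbon, and H7 is one of its hydrogens.

What stands on the right? There are two molecules. In `C[S:3][OH:5]`, S3 carries a methyl group and O5, and O5 carries the former H7. The other product, `[CH2:7]=[C:6](C)CCC(F)(F)F`, is an alkene: C7 is its terminal methylene carbon, and C6 carries the further methyl group and the chain with the trifluoromethyl group.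

Which bonds change between the two sides? H7 passes from C7 to O5: H7-O5 forms and H7-C7 breaks. C6-S3 breaks as well, and C7-C6 rises to a double bond. The bond between sulfur and oxygen is drawn double on the left and single on the right.

The geometries come from B3LYP-D3(BJ)/def2-SVP and stay the same at both levels; reaction energies are differences between the separate, relaxed molecules of the two sides; all energies are electronic energies in the gas phase. The reaction energy of this step is 16.1 kcal/mol at M06-2X/def2-TZVP, 18.0 kcal/mol at ωB97M-V/def2-TZVP; the shift is +1.9 kcal/mol. In this class, with 121 steps counted, the same change of level shifts the reaction energy by +1.9 kcal/mol in the median, by +1.5 kcal/mol to +2.4 kcal/mol in eight of ten; this step, one of those counted, lies inside that span. On a further step of the class, the class's rule gives that step's reaction energy at ωB97M-V/def2-TZVP as the one at M06-2X/def2-TZVP plus 1.9 kcal/mol, give or take 0.5 kcal/mol, that span's farthest reach from its median; that margin is on the change of level alone. Worked on this step, 16.1 kcal/mol plus 1.9 kcal/mol makes 18.0 kcal/mol: the value at ωB97M-V/def2-TZVP, to the tenth; taken over unchanged, the value at M06-2X/def2-TZVP would lie 1.9 kcal/mol from the one at ωB97M-V/def2-TZVP.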